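In `CC(C)[C@:9]1(C)[CH:7]=[CH:1][S:2]1>>CC(C)/[C:9](C)=[CH:7]/[CH:1]=[S:2]`, S2-C9 breaks, and it is the one bond lost outright. Nothing joins two atoms that were unbonded in the reactant. S2-C1 rises to a double bond, C7-C9 rises to a double bond, and C1-C7 drops to a single bond. On the left, S2, C1, C7 and C9 make up a four-membered ring, with a double bond between C1 and C7 and with a methyl and an isopropyl group on C9. On the right, the same four atoms stand in an open chain that ends in sulfur, and C9, a stereocentre in the reactant as drawn, is one no longer. As drawn, from left to right, this step is a four-electron ring opening of a 2H-thiete.

The saddle point and the minima on both sides were optimised at B3LYP-D3(BJ)/def2-SVP in the gas phase, and every other level here is a single point on those geometries. That leaves three questions open. How high is the barrier at the level of the geometry itself? What do the other levels give for this same saddle point and for the two sides? And how far does each barrier stand from the one at the geometry's own level?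

What follows is electronic energy at B3LYP-D3(BJ)/def2-SVP in the gas phase wherever nothing else is named, with each barrier counted from the reactant at its lowest located minimum. The opening of the ring costs a barrier in electronic energy above the reactant at its lowest located minimum at B3LYP-D3(BJ)/def2-SVP in the gas phase that comes to 23.3 kcal/mol. The next two levels differ from the geometry's own in basis set alone. For the saddle point of this ring opening the calculation has a barrier in electronic energy above the reactant at its lowest located minimum at B3LYP-D3(BJ)/6-31G(d)//B3LYP-D3(BJ)/def2-SVP in the gas phase that comes to 21.9 kcal/mol. With the second basis set there stands a barrier in electronic energy above the reactant at its lowest located minimum at B3LYP-D3(BJ)/def2-TZVP//B3LYP-D3(BJ)/def2-SVP in the gas phase that comes to 22.6 kcal/mol. Two further levels remain. Their single points belong to the same saddle point. One of the two gives a barrier in electronic energy above the reactant at its lowest located minimum at M06-2X/6-31G(d)//B3LYP-D3(BJ)/def2-SVP in the gas phase that comes to 29.1 kcal/mol. The other gives a barrier in electronic energy above the reactant at its lowest located minimum at M06-2X/6-311+G(d,p)//B3LYP-D3(BJ)/def2-SVP in the gas phase that comes to 28.9 kcal/mol.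

Now the reaction energies. The open chain is set against the four-membered ring in the same order of levels. The series opens with a -9.6 kcal/mol reaction energy in electronic energy between the separate, relaxed molecules of the two sides at B3LYP-D3(BJ)/def2-SVP in the gas phase. Next to it stands a -11.7 kcal/mol reaction energy in electronic energy between the separate, relaxed molecules of the two sides at B3LYP-D3(BJ)/6-31G(d)//B3LYP-D3(BJ)/def2-SVP in the gas phase. The third entry is a -10.7 kcal/mol reaction energy in electronic energy between the separate, relaxed molecules of the two sides at B3LYP-D3(BJ)/def2-TZVP//B3LYP-D3(BJ)/def2-SVP in the gas phase. The fourth is a -6.6 kcal/mol reaction energy in electronic energy between the separate, relaxed molecules of the two sides at M06-2X/6-31G(d)//B3LYP-D3(BJ)/def2-SVP in the gas phase. The final entry is a -6.0 kcal/mol reaction energy in electronic energy between the separate, relaxed molecules of the two sides at M06-2X/6-311+G(d,p)//B3LYP-D3(BJ)/def2-SVP in the gas phase.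

That brings back the third question, with the barrier at the geometry's own level as the reference. For the saddle point of this ring opening, set against B3LYP-D3(BJ)/def2-SVP, B3LYP-D3(BJ)/6-31G(d)//B3LYP-D3(BJ)/def2-SVP lowers the barrier, counted from the reactant at its lowest located minimum, by 1.4 kcal/mol, both in electronic energy in the gas phase. Turning to the second basis set, set against B3LYP-D3(BJ)/def2-SVP, B3LYP-D3(BJ)/def2-TZVP//B3LYP-D3(BJ)/def2-SVP moves the barrier, counted from the reactant at its lowest located minimum, by 0.7 kcal/mol, which counts as about the same, both in electronic energy in the gas phase. The same reference serves for the remaining two levels. In the same terms, set against B3LYP-D3(BJ)/def2-SVP, M06-2X/6-31G(d)//B3LYP-D3(BJ)/def2-SVP raises the barrier, counted from the reactant at its lowest located minimum, by 5.8 kcal/mol, both in electronic energy in the gas phase. And for the final single point, set against B3LYP-D3(BJ)/def2-SVP, M06-2X/6-311+G(d,p)//B3LYP-D3(BJ)/def2-SVP raises the barrier, counted from the reactant at its lowest located minimum, by 5.6 kcal/mol, both in electronic energy in the gas phase.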